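`CC[C@@:1]1(c2ccc(F)cc2)[CH2:8][C:4](=O)[O:7]1>>CC[C:1](c1ccc(F)cc1)=[O:7].O=[C:4]=[CH2:8]`

`CC[C@@:1]1(c2cc(F)cc(F)c2)[CH2:8][C:4](=O)[O:7]1>>CC[C:1](c1cc(F)cc(F)c1)=[O:7].O=[C:4]=[CH2:8]`

Read from left to right, both reactions drawn here are of one class: each is a [2+2] cycloreversion of a beta-lactone to a ketene and a carbonyl compound.

The single change between the two structures is the fluorine substitution on the phenyl ring: the 4-fluorophenyl member has one fluorine para to the ring carbon attached to C1, and the 3,5-difluorophenyl member has two fluorines, both meta to that carbon. Everything else in the drawings is identical.

Both reactants are four-membered lactones. Walking round the ring: C1 is bonded to C8, C8 to C4, C4 to O7, and O7 back to C1. C1 is a quaternary carbon and a drawn stereocentre, carrying the ethyl group and the phenyl ring. C8 is a methylene, C4 is the carbonyl carbon with its exocyclic oxygen, and O7 is the ring oxygen.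

Two bonds break, in both members alike: C8-C1 and O7-C4. C8-C4 rises to a double bond, and C1-O7 rises to a double bond.

The phenyl ring sits directly on C1, an atom that gives up its bond to C8. The fluorines are further off, out on that ring, and none stands on a reacting atom or next to one.

Each member gives two products. One is ketene, with C8 as its methylene end and C4 still holding its oxygen. The other is an aryl ethyl ketone, with C1 as the carbonyl carbon and O7 as the carbonyl oxygen; the ketone carries the member's own fluorinated ring.

All barriers here come from one level, B3LYP-D3(BJ)/def2-SVP, in the gas phase; two barriers that lie 1.0 kcal/mol or less apart count as too close to call; either member's barrier starts from the reactant at its lowest located minimum; one set of geometries, from B3LYP-D3(BJ)/def2-SVP, serves both kinds of energy, and the harmonic frequencies come from there too; zero-point-corrected means that the zero-point energy of the harmonic vibrations is added to the electronic energy.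

In electronic energy the barrier is 47.5 kcal/mol for the 4-fluorophenyl member and 49.1 kcal/mol for the 3,5-difluorophenyl member, a gap of 1.6 kcal/mol with the 4-fluorophenyl member as the lower.

In the zero-point-corrected energy the calculation gives 44.9 kcal/mol for the 4-fluorophenyl member and 46.3 kcal/mol for the 3,5-difluorophenyl member; between the two lies a gap of 1.4 kcal/mol, the 4-fluorophenyl member being the lower.

The barriers move by -2.6 kcal/mol for the 4-fluorophenyl member and by -2.8 kcal/mol for the 3,5-difluorophenyl member between electronic energy and the zero-point-corrected energy; taken as the 3,5-difluorophenyl member's barrier less the 4-fluorophenyl member's, the gap is +1.6 kcal/mol in electronic energy and +1.4 kcal/mol in the zero-point-corrected energy, a move of 0.2 kcal/mol.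

For the 170 pairs counted in this class, which 138 reactions make up, a barrier's move has a median size of 3.0 kcal/mol, a gap's move one of 0.2 kcal/mol, and eight of ten gaps move by no more than 0.5 kcal/mol; counted over the 129 pairs whose gap is called in electronic energy: the same order in the zero-point-corrected energy in 124, the other order in none, too close to call in 5; the count holds this pair too.

With a further pair of the class in view, take the gap in electronic energy as the estimate of the gap in the zero-point-corrected energy, usually to within 0.5 kcal/mol; a barrier by itself moves by 3.0 kcal/mol in the median, at least twice as far as a gap (0.2 kcal/mol); these numbers are on the change of the kind of energy alone, not on how true the harmonic treatment is.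

For this pair the gap's move is 0.2 kcal/mol: within the 0.5 kcal/mol of eight in ten; and the order stands: the lower barrier is the 4-fluorophenyl member's in electronic energy and in the zero-point-corrected energy.

How often such an estimate holds was counted on some computed cases of the class; for further cases it may hold less often.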